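`[CH:2]#[N+:7][CH2-:1].COC[N:5]=[CH2:6]`

One group separates these two reactions: the substituent on N5, methoxymethyl in one member and cyclopropyl in the other. The methoxymethyl member is drawn as `[CH:2]#[N+:7][CH2-:1].COC[N:5]=[CH2:6]>>COC[N:5]1[CH2:1][N:7]=[CH:2][CH2:6]1`, the cyclopropyl member as `[CH:2]#[N+:7][CH2-:1].C1CC1[N:5]=[CH2:6]>>C1CC1[N:5]1[CH2:1][N:7]=[CH:2][CH2:6]1`. The molecule `C#[N+][CH2-]` is common to both.

What do the drawings themselves establish? Each product holds a five-membered ring. Two bonds form, C2-C6 and C1-N5, C2-N7 drops from a triple to a double bond, and C6-N5 drops to a single bond. The varied group stands directly on N5, an atom that gains a bond in C1-N5. C6, its neighbour, takes the other new bond, C2-C6. In the methoxymethyl member a methylene carbon is attached to that nitrogen, with an oxygen one atom beyond it; in the cyclopropyl member the attached carbon belongs to the ring.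

The drawings stop there. What has to be known next? Does a change on N5 reach the barrier at all, and by how much? Does it touch C1-N5 alone, or C2-C6 as well? Where does each step end?

The barrier needs a stated footing: unless something else is named, an energy here is an electronic energy at ωB97M-V/def2-TZVP on geometries from B3LYP-D3(BJ)/def2-SVP in the gas phase, and a barrier is counted from the separated molecules. Taking the members in turn, from the cyclopropyl member to the methoxymethyl member the barrier in electronic energy above the separated molecules at ωB97M-V/def2-TZVP//B3LYP-D3(BJ)/def2-SVP in the gas phase goes down by 5.1 kcal/mol, from 8.3 kcal/mol to 3.2 kcal/mol.

A barrier is one number, and a transition state holds several. Each transition state now has to be inspected bond by bond, and the measure has to be named: bond orders are Wiberg bond orders in the IAO basis, at B3LYP-D3(BJ)/def2-SVP. The inquiry begins at N5: how far has C1-N5 come in each member? How far has C2-C6 come, one atom along? How evenly do the two change? In the calculation, the transition state is early in both members. Bond by bond, the two members are about the same in the mean share of their change in bond order that the two forming bonds have made, the share of its change in bond order that C2-C6 has made, the share of its change in bond order that C1-N5 has made and the synchronicity, all at the transition state.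

The end of the step is still open. What separates each product from its starting molecules? Here, the reaction energy in electronic energy between the separate, relaxed molecules of the two sides at ωB97M-V/def2-TZVP//B3LYP-D3(BJ)/def2-SVP in the gas phase for the methoxymethyl member, -70.0 kcal/mol, is lower than that for the cyclopropyl member, -67.4 kcal/mol.

A sceptic also asks how far the effect on the barrier hangs on the method. Read on the method that supplied the geometries, the barrier in electronic energy above the separated molecules at B3LYP-D3(BJ)/def2-SVP in the gas phase for the methoxymethyl member, 0.5 kcal/mol, is lower than that for the cyclopropyl member, 6.4 kcal/mol.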